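`C[N+:4]([C-:8](OC(F)(F)F)[CH:5]=[CH2:6])=[CH2:3]`

The bond I have to make is C3-C6, and this is the step that asks for it: `C[N+:4]([C-:8](OC(F)(F)F)[CH:5]=[CH2:6])=[CH2:3]>>C[N:4]1[C:8](OC(F)(F)F)=[CH:5][CH2:6][CH2:3]1`. No bond has to break outright. I read the left side. N4 carries a methyl group and a formal plus charge. N4 is double-bonded to C3, a methylene end. N4 is also joined to C8, and C8 carries the formal minus charge. C8 holds the trifluoromethoxy group and has no hydrogen. C8 is bonded to C5, and C5 is double-bonded to C6, the other methylene end. So the chain runs C3, N4, C8, C5, C6, with a carbon at each terminus. Joining those two termini closes a ring.

Now the right side. The product carries no formal charges and has a five-membered ring. The ring holds N4, C8, C5, C6 and C3. In the drawing, N4-C3 drops to a single bond. C5-C6 drops to a single bond. C8-C5 rises to a double bond. The methyl group stays on N4. The trifluoromethoxy group stays on C8. C5 keeps its one hydrogen.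

The step drawn here, read from left to right, is a 1,5-electrocyclisation of a C-vinyl azomethine ylide. The drawing stops there. What lies along the path belongs to the calculation. I fix my terms now. By bond order is meant the Wiberg bond order in the IAO basis, by charge the IAO charge. Unless something else is named, an energy here is an electronic energy at B3LYP-D3(BJ)/def2-SVP in the gas phase, and a barrier is counted from the minimum at the reactant end of the path. The path runs in one stage.

I look at C3 and C6 on the climb: 25% into the stretch of the path in which the bonds change, the electronic energy at B3LYP-D3(BJ)/def2-SVP in the gas phase stands at 8.9 kcal/mol above the minimum at the reactant end of the path; C3-C6 is 2.55 Å long (bond order 0.37). Where does the transition state lie? The transition state lies at 32% of the stretch of the path in which the bonds change. How high is that point? The calculation gives a barrier of 9.2 kcal/mol in electronic energy above the minimum at the reactant end of the path at B3LYP-D3(BJ)/def2-SVP in the gas phase, and beside it stands a barrier of 7.8 kcal/mol in electronic energy above the minimum at the reactant end of the path at ωB97M-V/def2-TZVP//B3LYP-D3(BJ)/def2-SVP in the gas phase. How far has the bond change come there? Judged by how far the bond change has come at the transition state, 31% (under 40% early, over 60% late), the transition state is early; the per cent of the stretch says where it lies on the way, which is another measure. Where does C3-C6 reach its midpoint? C3-C6 is half changed at 47% of the stretch of the path in which the bonds change.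

I keep my eye on C3-C6 and go on: 77% into the stretch of the path in which the bonds change, the electronic energy at B3LYP-D3(BJ)/def2-SVP in the gas phase stands at 10.0 kcal/mol below the minimum at the reactant end of the path; C3-C6 is 1.98 Å long (bond order 0.87). The point at 77% of that stretch is not the path's end: its energy stands 29.8 kcal/mol above the minimum at the product end of the path. The step has a -39.8 kcal/mol reaction energy in electronic energy between the minima at the two ends of the path at B3LYP-D3(BJ)/def2-SVP in the gas phase.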